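`c1ccc([N-:3][N+:1]#[CH:7])cc1.CC/[CH:2]=[CH:5]/C`

Two bonds have to be made, C7-C2 and N3-C5, in the reaction drawn as `c1ccc([N-:3][N+:1]#[CH:7])cc1.CC/[CH:2]=[CH:5]/C>>CC[C@@H:2]1[CH:7]=[N:1][N:3](c2ccccc2)[C@H:5]1C`. None of the drawn bonds comes apart entirely: C2-C5 drops to a single bond, and C7-N1 is drawn triple on the left and double on the right.

The step drawn here, read from left to right, is a 1,3-dipolar cycloaddition of a nitrile imine to an alkene.

Now read the atoms one by one, and check each claim against the drawing. C7 carries one hydrogen and sits at the end of the chain, bonded to N1, which bears the positive charge. N3, next to N1, bears the negative charge and the phenyl ring. On the other partner, C2 bears the ethyl group and C5 the methyl group, and the two are joined by a double bond. Neither charge survives into the drawn product: N1 and N3 stand neutral on the right, N1 double-bonded to C7 and N3 bonded to the phenyl ring, to N1 and to C5. The drawn product holds a ring of five atoms: C2, C7, N1, N3 and C5 in that order around it.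

All of that is read from a drawing. Energies and distances need terms of their own, and a careful reader pins them down at once. The setting, unless another is named: electronic energy, B3LYP-D3(BJ)/def2-SVP, the gas phase, with a barrier measured from the complex of the two partners. The bond orders are of Wiberg's kind, in the IAO basis.

How far apart do C7 and C2 stand, and N3 and C5? 2% of the way along the stretch of the path in which the bonds change, the electronic energy at B3LYP-D3(BJ)/def2-SVP in the gas phase lies 6.2 kcal/mol above the complex of the two partners; C7-C2 measures 2.68 Å (bond order 0.06), N3-C5 measures 2.70 Å (0.05).

Where does the transition state lie? 26% of the stretch of the path in which the bonds change lies before the transition state.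

And the two forming bonds: how much of their change in bond order stands at that point? At the transition state the two forming bonds stand, on average, at 22% of their change in bond order; under 40% counts as early and over 60% as late, so it is early; the per cent of the stretch measures something else, the place on the way.

How high is the transition state? The calculation finds a barrier of 10.0 kcal/mol above the complex of the two partners, in electronic energy at B3LYP-D3(BJ)/def2-SVP in the gas phase. Beside it stands a barrier of 12.7 kcal/mol above the complex of the two partners, in electronic energy at ωB97M-V/def2-TZVP//B3LYP-D3(BJ)/def2-SVP in the gas phase. The path has a single stage.

What do C7-C2 and N3-C5 measure on the other side of the transition state? 75% of the way along the stretch of the path in which the bonds change, the electronic energy at B3LYP-D3(BJ)/def2-SVP in the gas phase lies 20.9 kcal/mol below the complex of the two partners; C7-C2 measures 1.56 Å (bond order 0.94), N3-C5 measures 2.05 Å (0.65).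

From the point at 75% of that stretch the energy has 37.2 kcal/mol yet to fall to the minimum at the product end of the path. The step has a -58.1 kcal/mol reaction energy between the minima at the two ends of the path, in electronic energy at B3LYP-D3(BJ)/def2-SVP in the gas phase.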